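What happens when ketene meets ethyl vinyl ether, and how high is the barrier to it?

Let us take it slowly and start with the drawing: `O=[C:3]=[CH2:4].CCO[CH:1]=[CH2:2]>>CCO[C@@H:1]1[C:3](=O)[CH2:4][CH2:2]1`. In the ketene, `[CH2:4]=[C:3]=O`, C3 carries the oxygen as a carbonyl group and is doubly bonded to C4, a methylene end. C3 therefore has two double bonds, one to oxygen and one to carbon, and it bears no hydrogen. In the ether, `[CH2:2]=[CH:1]OCC`, C1 carries the ethoxy group through its oxygen, along with one hydrogen, and it is doubly bonded to C2, the second methylene end. Those are all the groups on the reacting atoms: a carbonyl oxygen on C3, an ethoxy group on C1, and hydrogens alone on C2 and C4.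

Now look at the other side of the arrow, `CCO[C@H:1]1[CH2:2][CH2:4][C:3]1=O`. This is a cyclobutanone, a ring of four carbons with a ketone in it and an ethoxy group on the ring carbon next to the ketone carbon. Walk round that ring by the labels: you pass C1, C3, C4 and C2, and you are back at C1. So C3 is now joined to C1, and C4 is now joined to C2. Reading the two sides against each other gives the whole change. C3-C1 forms. C4-C2 forms. C4-C3 drops to a single bond, and C1-C2 drops to a single bond. The oxygen stays on C3 as a carbonyl group, and the ethoxy group stays on C1. Every atom of both partners ends up in the ring product, and nothing leaves. The calculation treats all of this as one step, with one saddle point between the complex of the partners and the ring.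

No structure was relaxed in a solvent: each number there rests on single points at the gas-phase geometries and is set against the gas phase; energies are electronic, at B3LYP-D3(BJ)/def2-SVP, the barrier counted from the complex of the two partners; 0.5 kcal/mol or less counts as about the same. The calculation gives this step a barrier of 37.1 kcal/mol in the gas phase. The conductor-like model lowers the barrier by 4.0 kcal/mol in acetonitrile and lowers it by 2.1 kcal/mol in toluene. SMD lowers the barrier by 4.3 kcal/mol in acetonitrile and lowers it by 2.5 kcal/mol in toluene. For each solvent the two continuum models, the conductor-like one and SMD, give barriers within 0.5 kcal/mol of each other. By charge is meant the IAO charge. The labelled atoms are, as drawn, C1 with its ethoxy group, C2, C3 with its carbonyl oxygen, and C4; at them C3-C1 forms, C4-C2 forms, C4-C3 drops to a single bond and C1-C2 drops to a single bond. Signs aside, the labelled atoms bear 0.49 e less charge at the transition state than at the reactant end of the path. In every 100 steps computed alike whose labelled atoms bear over 0.10 e less charge, signs aside, at the transition state, acetonitrile in the conductor-like model lowers the barrier in 31, raises it in 33 and leaves it about the same in 36: this step belongs to the 31 with the lower barrier; in SMD acetonitrile lowers this step's barrier.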